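In the rearrangement `CO[C:5](=O)[C@@:3]1(C)[CH:7]=[CH:6][CH:1]=[CH:9]1>>CO[C:5](=O)[C@@H:7]1[C:3](C)=[CH:9][CH:1]=[CH:6]1`, one bond has to be made, C5-C7, and one has to be broken, C5-C3. C5 is the carbonyl carbon of the methyl ester group, and the change moves this carbon from one ring atom to its neighbour. The reactant, `CO[C:5](=O)[C:3]1(C)[CH:7]=[CH:6][CH:1]=[CH:9]1`, is a five-membered carbon ring. C3 is its saturated ring atom, with four carbon neighbours: C7, C9, the methyl carbon and C5. The other four ring atoms, C7, C6, C1 and C9, each bear one hydrogen and are paired in two double bonds, C7-C6 and C1-C9, joined through the single bond C6-C1. The two branches of the ring that start from C3 are identical as drawn, and the ester group goes to C7. In the product, `CO[C:5](=O)[C@H:7]1[CH:6]=[CH:1][CH:9]=[C:3]1C`, C3 has lost C5 and keeps its methyl group, so it has three neighbours and needs a double bond in the ring: C3-C9 rises to a double bond. C7 has gained C5 and keeps its hydrogen, so it is now the saturated ring atom, and C7-C6 drops to a single bond. The remaining pair of ring bonds has to change as well: C1-C9 drops to a single bond and C6-C1 rises to a double bond. Counted as electron pairs, the reactant holds three at stake, those of C5-C3, C7-C6 and C1-C9, and the product holds three in their place, those of C5-C7, C3-C9 and C6-C1. The ester group itself, the methyl group on C3 and the hydrogen on C7 take no part in this count. C7 in the product bears four different groups, the ester group, a hydrogen, C3 and C6, so it is a stereocentre.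

How high is the saddle point between these two structures? No structure was relaxed in a solvent: each number there rests on single points at the gas-phase geometries and is set against the gas phase; energies are electronic, at B3LYP-D3(BJ)/def2-SVP, the barrier counted from the minimum at the reactant end of the path; 0.5 kcal/mol or less counts as about the same. The calculation gives the shift of C5 from C3 to C7 a barrier of 27.9 kcal/mol in the gas phase. For acetonitrile, the conductor-like model lowers the barrier by 0.4 kcal/mol; SMD lowers it by 0.6 kcal/mol: the first counts as about the same as in the gas phase. For toluene, the conductor-like model lowers the barrier by 0.2 kcal/mol; SMD lowers it by 0.4 kcal/mol: both count as about the same as in the gas phase. Acetonitrile and toluene leave the barrier about where the other does, 0.2 kcal/mol apart, both in the conductor-like model. By charge is meant the IAO charge. The labelled atoms are C5, the carbonyl carbon of the ester group, and the five ring carbons C3, C7, C6, C1 and C9, and the bonds that change at them are C5-C7, which forms, C5-C3, which breaks, C3-C9 and C6-C1, which rise to double bonds, and C7-C6 and C1-C9, which drop to single bonds. The labelled atoms bear about as much charge, whatever its sign, at the transition state as at the reactant end of the path. Take 100 steps computed alike whose labelled atoms bear about as much charge, signs aside, at the transition state: acetonitrile in the conductor-like model lowers the barrier in 46 of them, leaves it about the same in 36 and raises it in 18; this step is among the 36 with about the same barrier; in SMD acetonitrile lowers this step's barrier.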